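How high is the barrier for carrying a hydrogen from carbon to the metal in this palladium complex? The step in question is `[Pd+:5]<-1(<-[P:6](C(C)C)(CC[P:4]1(C(C)C)C(C)C)C(C)C)[CH2:3][CH2:1]c1sc(cc1)C(=O)/C=C/c1c(Cl)nc2cc(C)ccc2c1>>[PdH+:5]<-1<-2(<-[P:4](CC[P:6]2(C(C)C)C(C)C)(C(C)C)C(C)C)<-[CH2:3]=[CH:1]1c1ccc(C(=O)/C=C/c2c(nc3cc(C)ccc3c2)Cl)s1`. The step is a beta-hydride elimination at cationic palladium. In the drawing Pd5-H1 forms while C1-H1 breaks; C1 joins Pd5 as part of the bound alkene. Behind both geometries and energies stands OrbMol v2, a neural network potential. C3 is bonded to Pd5 and to C1, and C1 also holds H1 and a thiophene ring, whose far carbon carries a ketone joined through an alkene to a quinoline bearing chlorine and methyl groups. The ligands of Pd5 at the start include bis(diisopropylphosphino)ethane. At the start H1 and C1 are held by Pd5 in an agostic contact, which the drawing leaves out. The whole is a singly charged cation, computed without a counterion. This is a single step of the cycle, from a complex treated as formed.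

Working from the drawing, the kind of step and a note on the starting form, with no number in hand, the forecaster reasoned that the held agostic cation had already done much of the work of bringing H1 to the metal, and that the electron-poor palladium pulled hard on the stretched C1-H1 bond, leaving a short motion and a small barrier. It judged that the tight chelate kept C3 opposite P4 and sent H1 into the site opposite P6, an unfavourable pairing of hydride and strong donor phosphorus that weakened the Pd5-P6 bond and put the end somewhat uphill. Against this it weighed the new double bond between C1 and C3, which conjugated with the thienyl ring and held well to the cation side-on. It allowed that the acyl group made the alkene a weaker donor though a better back-bonding acceptor, that the ring added some bulk at C1 near the isopropyl groups, and that the remote chloroquinoline and enone hardly mattered. With so small an uphill step, it placed the saddle point late, resembling the hydride, with the bond from Pd5 to H1 almost complete and C1-H1 well broken.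

The calculated geometries come first, beginning with the two bonds that exchange the hydrogen. C1-H1 is 1.19 Å in the first minimum and 1.66 Å at the saddle point. On C1-H1 in the transition state the forecaster named 1.48 Å, which is 0.18 Å too short. At the saddle point Pd5-H1 is 1.60 Å, in the second minimum 1.58 Å. The guess for Pd5-H1 at the transition state, 1.63 Å, ended up 0.03 Å too long. The carbon frame moves with the hydrogen. Pd5-C1 passes from 2.33 Å in the first minimum to 2.26 Å at the transition state. At the saddle point Pd5-C3 measures 2.14 Å; it is 2.04 Å in the first minimum and 2.31 Å in the second minimum. In the first minimum C3-C1 is 1.50 Å, at the transition state 1.41 Å, in the second minimum 1.36 Å. The chelate responds at both phosphorus atoms. Pd5-P6 moves from 2.25 Å through 2.33 Å in the transition structure to 2.37 Å. Pd5-P4 is 2.36 Å in the first minimum, 2.30 Å at the saddle point and 2.24 Å in the second minimum. On Pd5, C3 lies opposite P4 at the start and the former H1 opposite P6 at the end, and no rearranged form was examined.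

The energies follow. OrbMol v2 imitates ωB97M-V/def2-TZVPD, and a small network trained at that level on similar steps corrected the electronic energies. Zero-point energy is left out of the electronic energies, while a hydrogen moves in this step. Gas-phase electronic energy is meant, measured from the first minimum. The answer to the opening question is a 3.5 kcal/mol barrier. The barrier rests on one starting conformer. On the barrier the forecaster said 5.0 kcal/mol, which is 1.5 kcal/mol too high. The second minimum sits 1.8 kcal/mol below the first. On the end minus the start the forecaster gave 3.0 kcal/mol, which is 4.8 kcal/mol too high.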